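A student asks: in how many ways can these two molecules close a ring, and how high is the barrier on each way?

Let us start with the drawings. The dipole is `CC/[CH:6]=[N+:7](/C)[O-:1]`: C6 carries an ethyl group and a hydrogen and is double-bonded to N7, N7 carries a methyl group and the positive formal charge, and O1 sits on N7 with the negative formal charge. The alkene is `CO/[CH:4]=[CH:9]/C`: C4 carries a methoxy group, C9 carries a methyl group, and the double bond joins the two. The reacting ends of the dipole are C6 and O1, the reacting ends of the alkene are C4 and C9, and two new bonds must form between them.

That gives a fork with two branches. One branch runs `CC/[CH:6]=[N+:7](/C)[O-:1].CO/[CH:4]=[CH:9]/C>>CC[C@H:6]1[N:7](C)[O:1][C@@H:9](C)[C@@H:4]1OC`. In it C6-C4 forms and O1-C9 forms, which puts the methyl-bearing carbon at oxygen. In the other branch C6-C9 forms and O1-C4 forms, which puts the methyl-bearing carbon at carbon. Each branch comes in two forms, exo and endo, named by the methyl group on the alkene. That makes four paths from the same two molecules. On each of them C6-N7 drops to a single bond, C4-C9 drops to a single bond, and a ring of five atoms closes.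

What would one expect from the structures alone? The forecaster reasoned that the filled orbital of the alkene would be weighted most heavily on C9. It thought that the empty orbital of the dipole would be weighted most heavily on C6. The forecaster argued that pairing C6 with C9 would join the strongest sites and that O1 would then reach a carbon already steadied by its ether oxygen. It reasoned that the reversed pairing would mismatch those weights and, mistakenly, that it would set two carbon substituents next to each other in the new carbon-carbon bond; in fact that pairing sets the ethyl group next to the methoxy group. The forecaster expected that both paths with the methyl-bearing carbon at oxygen would lie clearly above the other two. Within each branch it expected exo to lie below endo, since the exo form should keep the substituents of the two molecules apart. The forecaster judged that the penalty for the branch would be larger than the penalty for the form.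

For all the numbers from here on, energies are given in electronic energy at ωB97M-V/def2-TZVP//B3LYP-D3(BJ)/def2-SVP in the gas phase and a barrier is counted from the separated molecules, unless something else is named. On the order of the four paths, the blind forecast that the barriers would rise in the order the exo methyl-bearing carbon at carbon path, the endo methyl-bearing carbon at carbon path, the exo methyl-bearing carbon at oxygen path and the endo methyl-bearing carbon at oxygen path does not hold: in rising order of the barrier in electronic energy above the separated molecules at ωB97M-V/def2-TZVP//B3LYP-D3(BJ)/def2-SVP in the gas phase: the endo methyl-bearing carbon at carbon path, 14.1 kcal/mol; the exo methyl-bearing carbon at carbon path, 16.9 kcal/mol; the exo methyl-bearing carbon at oxygen path, 18.5 kcal/mol; the endo methyl-bearing carbon at oxygen path, 24.5 kcal/mol.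

Now let us follow the paths to their saddle points, where the reacting atoms form a ring of five atoms. For the charges further on, by bond order is meant the Wiberg bond order in the IAO basis, by charge the IAO charge, at B3LYP-D3(BJ)/def2-SVP. Start with C6-C4 and O1-C9: one saddle point shows 2.16 Å for C6-C4 and 2.11 Å for O1-C9 at the transition state of the exo methyl-bearing carbon at oxygen path, and the transition state of the exo methyl-bearing carbon at oxygen path is early. Its endo counterpart shows 2.17 Å for C6-C4 and 2.06 Å for O1-C9 at the transition state of the endo methyl-bearing carbon at oxygen path, and the transition state of the endo methyl-bearing carbon at oxygen path is central. The other branch, with C6-C9 and O1-C4, gives 2.17 Å for C6-C9 and 2.20 Å for O1-C4 at the transition state of the exo methyl-bearing carbon at carbon path, and the transition state of the exo methyl-bearing carbon at carbon path is early. The endo path of that branch has 2.11 Å for C6-C9 and 2.22 Å for O1-C4 at the transition state of the endo methyl-bearing carbon at carbon path, and the transition state of the endo methyl-bearing carbon at carbon path is early.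

Look next at the two paths of that branch side by side. The endo methyl-bearing carbon at carbon path is favoured over the exo methyl-bearing carbon at carbon path, of the paths computed. In the calculation, the barrier in electronic energy above the separated molecules at ωB97M-V/def2-TZVP//B3LYP-D3(BJ)/def2-SVP in the gas phase of the exo methyl-bearing carbon at carbon path lies 2.8 kcal/mol above that of the endo methyl-bearing carbon at carbon path.

What do the atoms carry at these saddle points? On the alkene carbons the computed structure has C9 with a charge of -0.20 e at the transition state of the endo methyl-bearing carbon at carbon path and C4 with a charge of 0.11 e. Across the fork one finds C4 with a charge of 0.01 e at the transition state of the exo methyl-bearing carbon at oxygen path and C9 with a charge of -0.09 e. The oxygen of the dipole can be followed over all four paths: in rising order of the charge on O1 at the transition state: the endo methyl-bearing carbon at carbon path, -0.51 e, and the exo methyl-bearing carbon at carbon path, -0.49 e, about the same; the exo methyl-bearing carbon at oxygen path, -0.44 e, and the endo methyl-bearing carbon at oxygen path, -0.43 e, about the same.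

Does the charge on O1 go along with the barrier?

Among the four paths, in every pair that differs in both, the lower barrier in electronic energy above the separated molecules at ωB97M-V/def2-TZVP//B3LYP-D3(BJ)/def2-SVP in the gas phase goes with the more negative charge on O1 at the transition state; in two further pairs the barrier differs though that charge does not.

Now the reaction energies. Here the calculation has a reaction energy on the endo methyl-bearing carbon at carbon path of -36.4 kcal/mol in electronic energy between the separate, relaxed molecules of the two sides at ωB97M-V/def2-TZVP//B3LYP-D3(BJ)/def2-SVP in the gas phase. Beside it stands a reaction energy on the exo methyl-bearing carbon at carbon path of -36.4 kcal/mol in electronic energy between the separate, relaxed molecules of the two sides at ωB97M-V/def2-TZVP//B3LYP-D3(BJ)/def2-SVP in the gas phase. Next comes a reaction energy on the exo methyl-bearing carbon at oxygen path of -31.4 kcal/mol in electronic energy between the separate, relaxed molecules of the two sides at ωB97M-V/def2-TZVP//B3LYP-D3(BJ)/def2-SVP in the gas phase. The fourth entry is a reaction energy on the endo methyl-bearing carbon at oxygen path of -30.4 kcal/mol in electronic energy between the separate, relaxed molecules of the two sides at ωB97M-V/def2-TZVP//B3LYP-D3(BJ)/def2-SVP in the gas phase.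

Does the reaction energy go along with the barrier here?

Among the four paths, in every pair that differs in both, the lower barrier in electronic energy above the separated molecules at ωB97M-V/def2-TZVP//B3LYP-D3(BJ)/def2-SVP in the gas phase goes with the lower reaction energy between the separate, relaxed molecules of the two sides; in two further pairs the barrier differs though the reaction energy does not.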